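A: The bonds that have to be made and broken come straight from the reaction, `C[C@@H:6]1[CH:9]=[C:7](C2CCC2)[O:4]1>>C/[CH:6]=[CH:9]/[C:7](C1CCC1)=[O:4]`. O4-C6 breaks. C9-C6 rises to a double bond, O4-C7 rises to a double bond, and C7-C9 drops to a single bond.

B: Does any new pair of atoms get joined?

A: None. Three of those four bonds are present in the reactant and keep their two atoms, and each of them changes in order alone. One connection is lost, so a ring opens.

B: Describe the reactant as drawn.

A: It is a four-membered ring of one oxygen and three carbons, with one double bond in the ring. C6 carries the methyl group and a hydrogen, C9 carries a hydrogen, and C7 carries the cyclobutyl group. O4 is bonded to C6 and C7.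

B: And the product as drawn?

A: An open chain, an enone. Read along it, you meet the methyl group, then C6, C9 and C7, and C7 holds O4 as a carbonyl oxygen and keeps the cyclobutyl group. The double bond between C9 and C6 is drawn trans.

B: Do any groups change places?

A: No. The methyl group stays on C6, the cyclobutyl group stays on C7, and no hydrogen moves from one atom to another.

B: Which atoms stand outside the list of changes?

A: The methyl carbon and every carbon of the cyclobutyl group. The ring of that group stays closed throughout.

B: What becomes of the stereocentre?

A: C6 is the one stereocentre of the reactant, and the product as drawn has none.

B: How high is the barrier to this ring opening?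

A: Energies are electronic, at B3LYP-D3(BJ)/def2-SVP; the barrier is counted from the minimum at the reactant end of the path; each number in a solvent rests on single points at the gas-phase geometries and is set against the gas phase; 0.5 kcal/mol or less counts as about the same.

A: The calculation finds a barrier of 23.6 kcal/mol in the gas phase for the opening of `C[C@@H]1C=C(C2CCC2)O1`.

B: The conductor-like model lowers the barrier by 1.7 kcal/mol in acetonitrile and lowers it by 0.9 kcal/mol in toluene.

A: SMD lowers the barrier by 1.3 kcal/mol in acetonitrile and lowers it by 0.6 kcal/mol in toluene.

B: For each solvent the two continuum models, the conductor-like one and SMD, give barriers within 0.5 kcal/mol of each other.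

A: Charges are IAO charges.

B: The labelled atoms are O4, C6, C7 and C9, the ring atoms of the reactant as drawn; at them O4-C6 breaks, C9-C6 rises to a double bond, O4-C7 rises to a double bond, and C7-C9 drops to a single bond.

A: Signs aside, the labelled atoms bear 0.15 e more charge at the transition state than at the reactant end of the path.

B: In every 100 steps computed alike whose labelled atoms bear over 0.10 e more charge, signs aside, at the transition state, acetonitrile in the conductor-like model lowers the barrier in 64, raises it in 16 and leaves it about the same in 20: this step belongs to the 64 with the lower barrier; in SMD acetonitrile lowers this step's barrier.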